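Question: for the reaction `CC(C)(C)Oc1cccc[n:9]1.[CH2:7]1[O:1][O:3]1>>CC(C)(C)Oc1cccc[n+:9]1[O-:1].[CH2:7]=[O:3]`, which bonds change, and how does the path run from one end to the other?

The pyridine `CC(C)(C)Oc1cccc[n:9]1` has a six-membered ring with the nitrogen N9 in it. One of the two ring neighbours of N9 carries a tert-butoxy group, joined through its oxygen, and the other carries a hydrogen. The oxygen of that group is joined to a carbon bearing three methyl groups. The partner `[CH2:7]1[O:1][O:3]1` is a three-membered ring of C7, O1 and O3, with C7 as a methylene end bearing two hydrogens, so O1 is bonded to O3 and to C7. On the right, `CC(C)(C)Oc1cccc[n+:9]1[O-:1]` has O1 on N9 alone, with a positive formal charge on N9 and a negative one on O1, and `[CH2:7]=[O:3]` has C7 on O3 alone, with both hydrogens still on C7.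

The step drawn here, read from left to right, is an oxidation of a pyridine at nitrogen to its N-oxide by a dioxirane.

Comparing the two sides, N9-O1 forms, O1-O3 breaks and O1-C7 breaks, and O3-C7 rises to a double bond. Two things stay open from the drawing alone: the place of the transition state on the path, and whether the two breaking bonds change together.

The setting, unless another is named: electronic energy, B3LYP-D3(BJ)/def2-SVP, the gas phase, with a barrier measured from the complex of the two partners. Bond orders are Wiberg bond orders in the IAO basis.

The atom to watch is O1, with its three bonds N9-O1, O1-O3 and O1-C7. In the calculation, the point at 25% of the stretch of the path in which the bonds change has an electronic energy at B3LYP-D3(BJ)/def2-SVP in the gas phase of 13.2 kcal/mol above the complex of the two partners, with 1.96 Å for N9-O1 (bond order 0.30), 1.77 Å for O1-O3 (0.64), 1.39 Å for O1-C7 (0.93).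

Where does the transition state lie? The transition state comes at 37% of the stretch of the path in which the bonds change. Judged by how far the bond changes have come at the transition state, 35% on average (under 40% early, over 60% late), the transition state is early; the per cent of the stretch says where it lies on the way, which is another measure. This step has a barrier that comes to 14.7 kcal/mol in electronic energy above the complex of the two partners at B3LYP-D3(BJ)/def2-SVP in the gas phase. Beside it stands a barrier that comes to 24.7 kcal/mol in electronic energy above the complex of the two partners at ωB97M-V/def2-TZVP//B3LYP-D3(BJ)/def2-SVP in the gas phase.

Do O1-O3 and O1-C7 change together or one after the other? Along the path O1-C7 lags behind O1-O3. O1-O3 reaches half of its change at 35% of the stretch of the path in which the bonds change, and O1-C7 reaches half of its change at 61% of that stretch. For the new bond at N9, N9-O1 reaches half of its change at 45% of that stretch. N9-O1 is further along than O1-C7 at the transition state. The path runs in one stage.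

Back to O1 and its three bonds N9-O1, O1-O3 and O1-C7. Then the point at 99% of the stretch of the path in which the bonds change has an electronic energy at B3LYP-D3(BJ)/def2-SVP in the gas phase of 25.4 kcal/mol below the complex of the two partners, with 1.28 Å for N9-O1 (bond order 1.21), 2.62 Å for O1-O3 (0.04), 2.19 Å for O1-C7 (0.12).

The path goes on beyond the point at 99% of that stretch: the energy there is still 6.3 kcal/mol above the minimum at the product end of the path. The step has a -31.7 kcal/mol reaction energy in electronic energy between the minima at the two ends of the path at B3LYP-D3(BJ)/def2-SVP in the gas phase. On the same geometries the more reliable ωB97M-V/def2-TZVP gives this step a reaction energy of -24.6 kcal/mol.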